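`N#CC[N:9]=[N+:2]=[N-:4].FC(F)(F)OC[C:3]#[CH:8]`

Question: how high is the barrier of the step below, and how does the number depend on the kind of energy and on the starting point of the count?

The azide carries a cyanomethyl group on N9, and the alkyne carries a trifluoromethoxymethyl group on C3, while its other carbon, C8, bears hydrogen. A methylene carbon stands between the cyano group and N9, and another stands between the ether oxygen and C3. The step as drawn is `N#CC[N:9]=[N+:2]=[N-:4].FC(F)(F)OC[C:3]#[CH:8]>>N#CC[n:9]1[n:2][n:4][c:3](COC(F)(F)F)[cH:8]1`. As drawn, from left to right, this step is a 1,3-dipolar cycloaddition of an azide to an alkyne. The new bonds are N9-C8 and N4-C3. The drawn product holds a five-membered ring with three nitrogens.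

The forecaster reasoned that each substituent pulled on electrons only through a saturated carbon. It judged that neither partner had activation by conjugation. It concluded that the barrier should be that of a simple, unactivated pair. The forecaster reasoned that two pi bonds and the high-energy azide would be traded for a ring with two new sigma bonds. It expected energy to be released in that trade, and it expected the substituents to shift the amount only slightly.

The setting, unless another is named: electronic energy, ωB97M-V/def2-TZVP//B3LYP-D3(BJ)/def2-SVP, the gas phase, with a barrier measured from the separated molecules. The calculation finds a barrier of 17.2 kcal/mol above the separated molecules, in electronic energy at ωB97M-V/def2-TZVP//B3LYP-D3(BJ)/def2-SVP in the gas phase. The blind forecast of 23.0 kcal/mol for the barrier in electronic energy above the separated molecules at ωB97M-V/def2-TZVP//B3LYP-D3(BJ)/def2-SVP in the gas phase came out 5.8 kcal/mol too high.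

The next kind of energy brings a barrier of 17.8 kcal/mol above the separated molecules, in electronic energy with zero-point energy at ωB97M-V/def2-TZVP//B3LYP-D3(BJ)/def2-SVP in the gas phase. Enthalpy comes with a barrier of 17.6 kcal/mol above the separated molecules, in enthalpy at ωB97M-V/def2-TZVP//B3LYP-D3(BJ)/def2-SVP in the gas phase. The free energy of activation is the difference in Gibbs energy between the saddle point and the starting state, the quantity that enters the rate of the step. The harmonic treatment gives a barrier of 29.4 kcal/mol above the separated molecules, in free energy (harmonic, 1 atm) at ωB97M-V/def2-TZVP//B3LYP-D3(BJ)/def2-SVP in the gas phase. A change of standard state leaves a barrier of 27.5 kcal/mol above the separated molecules, in free energy (harmonic, 1 M) at ωB97M-V/def2-TZVP//B3LYP-D3(BJ)/def2-SVP in the gas phase. The low modes after Grimme bring a barrier of 30.9 kcal/mol above the separated molecules, in free energy (low modes after Grimme, 1 atm) at ωB97M-V/def2-TZVP//B3LYP-D3(BJ)/def2-SVP in the gas phase. With the molar standard state, that treatment reaches a barrier of 29.0 kcal/mol above the separated molecules, in free energy (low modes after Grimme, 1 M) at ωB97M-V/def2-TZVP//B3LYP-D3(BJ)/def2-SVP in the gas phase.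

The count can also start from the complex that the two partners form. From this second zero comes a barrier of 21.6 kcal/mol above the complex of the two partners, in electronic energy at ωB97M-V/def2-TZVP//B3LYP-D3(BJ)/def2-SVP in the gas phase. The free-energy counterpart is a barrier of 23.5 kcal/mol above the complex of the two partners, in free energy (low modes after Grimme, 1 M) at ωB97M-V/def2-TZVP//B3LYP-D3(BJ)/def2-SVP in the gas phase.

Now to where the step leads. The calculation has a reaction energy that comes to -76.1 kcal/mol between the separate, relaxed molecules of the two sides, in electronic energy at ωB97M-V/def2-TZVP//B3LYP-D3(BJ)/def2-SVP in the gas phase. The blind forecast of -56.0 kcal/mol for the reaction energy in electronic energy between the separate, relaxed molecules of the two sides at ωB97M-V/def2-TZVP//B3LYP-D3(BJ)/def2-SVP in the gas phase came out 20.1 kcal/mol too high. The path ends with a reaction energy that comes to -71.7 kcal/mol between the minima at the two ends of the path, in electronic energy at ωB97M-V/def2-TZVP//B3LYP-D3(BJ)/def2-SVP in the gas phase.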